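In `[CH:5]#[N+:9][NH-:2].CC(C)(CC#N)[CH:7]=[O:1]>>CC(C)(CC#N)[C@H:7]1[NH:2][N:9]=[CH:5][O:1]1` the bonds to be made are C5-O1 and N2-C7, and neither of them exists on the left. As drawn, from left to right, this step is a 1,3-dipolar cycloaddition of a nitrile imine to a carbonyl group. No bond is drawn as breaking outright: C5-N9 is a triple bond on the left and a double bond on the right, and O1-C7 drops to a single bond. The nitrile imine is a chain of three atoms: C5 at one end carries one hydrogen, N9 in the middle holds the formal positive charge, and N2 at the other end carries one hydrogen and the formal negative charge. The other molecule is an aldehyde: C7 carries one hydrogen, is double-bonded to O1, and is joined to a quaternary carbon bearing two methyl groups and a methylene group linked to a cyano group. New in the product is a five-membered ring of C7, N2, N9, C5 and O1, free of formal charges, in which C7 is a stereocentre bonded to both O1 and N2, and C5 bears O1 beside its double bond to N9. Both barriers are electronic energies in the gas phase, counted from the separated molecules, on geometries from B3LYP-D3(BJ)/def2-SVP. This step's barrier reads 9.6 kcal/mol at B3LYP/def2-SVP and 3.3 kcal/mol at B3LYP-D3(BJ)/def2-SVP, a move by -6.3 kcal/mol. In its class the 60 steps computed alike have a median move of -7.0 kcal/mol; eight of ten moves range from -8.6 kcal/mol to -4.9 kcal/mol: this step lies inside that span. The barrier at B3LYP-D3(BJ)/def2-SVP of a next step computed alike is estimated by its barrier at B3LYP/def2-SVP with the class's median added, give or take 2.1 kcal/mol: for eight of ten or more of the counted steps the allowance was enough. Left as they are, this step's two barriers are 6.3 kcal/mol apart; the sum comes to 2.6 kcal/mol with the median, 0.7 kcal/mol away: within the allowance. This step does not belong to the 60 steps counted.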